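Consider the step as drawn, `COC(=O)c1ccc([C:1](=[CH2:6])[N-:9][N+:3]#[C:5]C)cc1>>COC(=O)c1ccc([C:1]2=[N:9][N:3]=[C:5](C)[CH2:6]2)cc1`. On the left, C1 carries three neighbours: a benzene ring with a methyl ester group para to C1, the terminal methylene carbon C6, joined to it by a double bond, and N9, which bears the formal negative charge. N9 is joined to N3, which bears the formal positive charge, and N3 is joined by a triple bond to C5, whose other neighbour is a methyl group. C6 and C5 are therefore the two ends of a chain that runs through C1, N9 and N3. On the right stands `COC(=O)c1ccc([C:1]2=[N:9][N:3]=[C:5](C)[CH2:6]2)cc1`, which holds a five-membered ring. C5-C6 is the new bond. In the drawing, C1-C6 drops to a single bond and N9-C1 rises to a double bond, and C5-N3 is drawn triple on the left and double on the right. The ester group and the methyl group stay outside the bonds that change.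

As drawn, from left to right, this step is a 1,5-electrocyclisation of an N-vinyl nitrile imine.

How high is the barrier of this step, and what does the number depend on? From which point is it counted? How far does it move from one level of theory to another, and how far with a continuum medium around the molecule?

For what follows, barriers are counted from the reactant at its lowest located minimum; unless something else is named they are given in electronic energy, in the gas phase, at ωB97M-V/def2-TZVP//B3LYP-D3(BJ)/def2-SVP. For the step in question the calculation finds a barrier in electronic energy above the reactant at its lowest located minimum at ωB97M-V/def2-TZVP//B3LYP-D3(BJ)/def2-SVP in the gas phase that comes to 14.3 kcal/mol.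

Take the starting point of that count. One molecule enters the step, and the count begins from that molecule. The minimum at the reactant end of the path is a starting point of its own, and from there the step has a barrier in electronic energy above the minimum at the reactant end of the path at ωB97M-V/def2-TZVP//B3LYP-D3(BJ)/def2-SVP in the gas phase that comes to 14.3 kcal/mol.

Next comes the level of theory. With the saddle point and the minima on both sides kept as optimised at B3LYP-D3(BJ)/def2-SVP, the barrier in electronic energy above the reactant at its lowest located minimum in the gas phase comes to 17.2 kcal/mol at B3LYP-D3(BJ)/def2-SVP, 16.0 kcal/mol at B3LYP/6-31G(d), 14.7 kcal/mol at B3LYP-D3(BJ)/6-31G(d), 17.2 kcal/mol at M06-2X/6-311+G(d,p) and 14.3 kcal/mol at ωB97M-V/def2-TZVP. How does each of these stand against the level of the geometries? Set against B3LYP-D3(BJ)/def2-SVP, B3LYP/6-31G(d)//B3LYP-D3(BJ)/def2-SVP lowers the barrier, counted from the reactant at its lowest located minimum, by 1.2 kcal/mol, both in electronic energy in the gas phase. Next in the series, set against B3LYP-D3(BJ)/def2-SVP, B3LYP-D3(BJ)/6-31G(d)//B3LYP-D3(BJ)/def2-SVP lowers the barrier, counted from the reactant at its lowest located minimum, by 2.5 kcal/mol, both in electronic energy in the gas phase. The third comparison runs as follows in the same terms: set against B3LYP-D3(BJ)/def2-SVP, M06-2X/6-311+G(d,p)//B3LYP-D3(BJ)/def2-SVP moves the barrier, counted from the reactant at its lowest located minimum, by 0.0 kcal/mol, which counts as about the same, both in electronic energy in the gas phase.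

Last comes the medium, with two continuum models for each of two solvents. Going from the gas phase to a conductor-like polarizable continuum model of acetonitrile at B3LYP-D3(BJ)/def2-SVP, in electronic energy, moves the barrier, counted from the reactant at its lowest located minimum, by 0.1 kcal/mol, which counts as about the same. Beside that, going from the gas phase to the SMD (solvation model based on density) continuum model of acetonitrile at B3LYP-D3(BJ)/def2-SVP, in electronic energy, moves the barrier, counted from the reactant at its lowest located minimum, by 0.0 kcal/mol, which counts as about the same. For the second solvent, going from the gas phase to a conductor-like polarizable continuum model of toluene at B3LYP-D3(BJ)/def2-SVP, in electronic energy, moves the barrier, counted from the reactant at its lowest located minimum, by 0.1 kcal/mol, which counts as about the same. Beside that, going from the gas phase to the SMD (solvation model based on density) continuum model of toluene at B3LYP-D3(BJ)/def2-SVP, in electronic energy, moves the barrier, counted from the reactant at its lowest located minimum, by 0.5 kcal/mol, which counts as about the same.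

Where does the step lead? It ends at the ring drawn on the right. The path has a -41.3 kcal/mol reaction energy in electronic energy between the minima at the two ends of the path at B3LYP-D3(BJ)/def2-SVP in the gas phase. The step shows a -51.7 kcal/mol reaction energy in electronic energy between the minima at the two ends of the path at ωB97M-V/def2-TZVP//B3LYP-D3(BJ)/def2-SVP in the gas phase.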